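What happens when these two molecules meet, and how high is the climb: `CC(C)(C)[N+:9](=[CH2:4])[O-:7].CC(=O)[C:2]#[CH:3]>>CC(=O)[C:2]1=[CH:3][O:7][N:9](C(C)(C)C)[CH2:4]1`?

The forecaster thought of one event on seeing these structures: the carbon and oxygen ends of the nitrone would add across the triple bond and close a five-membered ring, with both new bonds forming at once. The step drawn here, read from left to right, is a 1,3-dipolar cycloaddition of a nitrone to an alkyne. Partner A is `[CH2:4]=[N+:9]([O-:7])C(C)(C)C`, which bears C4, O7 and N9, and partner B is `[CH:3]#[C:2]C(C)=O`, which bears C2 and C3.

Let us read the drawing slowly, with a pencil in hand. In partner A, N9 carries the tert-butyl group and stands between C4 and O7. C4 is a methylene end, double-bonded to N9, O7 carries the formal negative charge, and N9 carries the formal positive one. In partner B, C2 carries the acetyl group and C3, the terminal carbon, carries a hydrogen. Two bonds form, C4-C2 and O7-C3. C4-N9 drops to a single bond. C2-C3, a triple bond in the drawing, is the double bond of the product ring. That ring runs through C2, C3, O7, N9 and C4, with the acetyl group on C2 and the tert-butyl group on N9. So much the drawing can tell you.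

The forecaster reasoned that the acetyl group would polarise the triple bond and make C3 the electrophilic end. It reasoned that O7 would be a good donor toward C3, so that contact should be the more advanced one. The forecaster judged that C4-C2 should lag a little, held back by the acetyl group and the tert-butyl group. It expected both contacts to stay long at the saddle point, with O7-C3 the shorter of the two. The forecaster reasoned that the activated triple bond should ease the climb, while the acetyl group beside C4-C2 should keep the barrier from being the lowest imaginable. It concluded that the transition state would sit midway along the path.

Now to the calculation, one item at a time. The saddle point it locates has a single imaginary frequency of 388i cm-1. Begin with the carbon-carbon contact: the optimised structure has a C4-C2 distance of 2.30 Å at the transition state. The forecast of 2.25 Å for C4-C2 proved 0.05 Å too short, which counts as a hit. The carbon-oxygen contact comes next, with an O7-C3 distance of 1.91 Å. The forecast of 2.10 Å for O7-C3 proved 0.19 Å too long. Compare these with the closed ring, which has a C4-C2 distance of 1.51 Å at the product end of the path and an O7-C3 distance of 1.33 Å.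

How far have the bonds come? The bond orders are of Wiberg's kind, in the IAO basis and the charges are IAO charges, at B3LYP-D3(BJ)/def2-SVP. The two new contacts carry C4-C2 with a bond order of 0.28 at the transition state and O7-C3 with a bond order of 0.44. Inside the partners, the same structure has C4-N9 with a bond order of 1.47, C2-C3 with a bond order of 2.38 and N9-O7 with a bond order of 1.18. C4-C2 has covered 27% of the way to its product bond order, and O7-C3 has covered 36% of the way to its product bond order. The two forming bonds have made 32% of their change in bond order on average, and the calculation adds a synchronicity of 0.85 at the transition state. The blind forecast that the transition state would be central does not hold: the saddle point is early. On charge, partner A has given up 0.14 e of charge at the transition state, and partner B has taken up 0.14 e of charge at the transition state.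

Now we can turn to energies. Unless something else is named, barriers are counted from the complex of the two partners and given in free energy (harmonic, 1 M), in the gas phase, at ωB97M-V/def2-TZVP//B3LYP-D3(BJ)/def2-SVP. Reaching the saddle point asks for 10.8 kcal/mol of electronic energy to distort partner A into its transition-state shape at B3LYP-D3(BJ)/def2-SVP in the gas phase. Partner B asks for 9.8 kcal/mol of electronic energy to distort partner B into its transition-state shape at B3LYP-D3(BJ)/def2-SVP in the gas phase. Against these stands an electronic interaction energy of -19.3 kcal/mol between the two distorted partners at the transition state at B3LYP-D3(BJ)/def2-SVP in the gas phase. Over the whole step the calculation yields a reaction energy that comes to -45.5 kcal/mol between the minima at the two ends of the path, in free energy (harmonic, 1 M) at ωB97M-V/def2-TZVP//B3LYP-D3(BJ)/def2-SVP in the gas phase.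

And the climb you asked about? On the geometries optimised at B3LYP-D3(BJ)/def2-SVP, the saddle point's and those of the minima on both sides, the barrier in free energy (harmonic, 1 M) above the complex of the two partners in the gas phase comes to 13.2 kcal/mol at B3LYP-D3(BJ)/def2-SVP, 15.9 kcal/mol at M06-2X/6-311+G(d,p), 14.1 kcal/mol at M06-2X/6-31G(d), 16.4 kcal/mol at ωB97X-D/def2-TZVP and 15.4 kcal/mol at ωB97M-V/def2-TZVP. The blind forecast of 23.0 kcal/mol for the barrier in free energy (harmonic, 1 M) above the complex of the two partners at ωB97M-V/def2-TZVP//B3LYP-D3(BJ)/def2-SVP in the gas phase proved 7.6 kcal/mol too high.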